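`COc1ccccc1[SiH2:3][CH2:1]/[CH:4]=[CH:9]/C`

One bond has to be made and one has to be broken at silicon: Si3-C9 forms and Si3-C1 breaks. The reaction as drawn is `COc1ccccc1[SiH2:3][CH2:1]/[CH:4]=[CH:9]/C>>COc1ccccc1[SiH2:3][C@@H:9](C)[CH:4]=[CH2:1]`. The step drawn here, read from left to right, is a 1,3-silyl shift of an allylsilane. Trust only what is drawn, and read the two sides atom by atom. On the left, Si3 carries two hydrogens and an aromatic ring with a methoxy group on the neighbouring ring carbon, and it is bonded to the methylene carbon C1. C1 is bonded to C4, C4 is joined by a double bond to C9, and C9 bears a methyl group. On the right, Si3 keeps its ring and its two hydrogens and is bonded to C9, which carries a hydrogen, the methyl group and C4. C1 stands as a terminal methylene group on C4. So C1-C4 rises to a double bond and C4-C9 drops to a single bond. C4 stays bonded to both C1 and C9 on both sides, and the three carbons form the chain along which Si3 moves from one end to the other. A drawing gives the bonds at the two ends and nothing of the distances or the energies between them; those have to come from the calculation.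

Every number needs its terms: barriers are counted from the minimum at the reactant end of the path; unless something else is named they are given in electronic energy, in the gas phase, at B3LYP-D3(BJ)/def2-SVP. For the bonds, the bond orders are of Wiberg's kind, in the IAO basis and the charges are IAO charges.

Start with Si3 and its two carbons. How long are Si3-C9 and Si3-C1 at a point on the climb? 26% into the stretch of the path in which the bonds change, the electronic energy at B3LYP-D3(BJ)/def2-SVP in the gas phase stands at 40.7 kcal/mol above the minimum at the reactant end of the path; Si3-C9 is 2.58 Å long (bond order 0.08), Si3-C1 is 2.03 Å long (0.63).

Where, then, does the transition state lie? The transition state lies at 51% of the stretch of the path in which the bonds change. What do Si3-C9 and Si3-C1 measure at that place? 51% into the stretch of the path in which the bonds change, the electronic energy at B3LYP-D3(BJ)/def2-SVP in the gas phase stands at 50.7 kcal/mol above the minimum at the reactant end of the path; Si3-C9 is 2.32 Å long (bond order 0.27), Si3-C1 is 2.33 Å long (0.26). And is that place near either end, if the bonds are the judge? Judged by how far the bond changes have come, the transition state is central. Along the path the bonds change in one stage.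

How high is the saddle point that the atoms have to cross? The path has to clear a barrier of 50.7 kcal/mol in electronic energy above the minimum at the reactant end of the path at B3LYP-D3(BJ)/def2-SVP in the gas phase. Beside it stands a barrier of 48.5 kcal/mol in electronic energy above the minimum at the reactant end of the path at ωB97M-V/def2-TZVP//B3LYP-D3(BJ)/def2-SVP in the gas phase.

Now back to Si3, on the other side of the saddle point. What is left of Si3-C1 there, and what has become of Si3-C9? 74% into the stretch of the path in which the bonds change, the electronic energy at B3LYP-D3(BJ)/def2-SVP in the gas phase stands at 41.9 kcal/mol above the minimum at the reactant end of the path; Si3-C9 is 2.09 Å long (bond order 0.59), Si3-C1 is 2.59 Å long (0.09). At 74% of that stretch the path is not yet at its end: the energy there lies 37.5 kcal/mol above the minimum at the product end of the path. The calculation finds a 4.4 kcal/mol reaction energy in electronic energy between the minima at the two ends of the path at B3LYP-D3(BJ)/def2-SVP in the gas phase.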